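`C[S@H+:2][Si-:7](c1cccc(F)c1)c1cccc(F)c1`

In the reactant, the sulfur atom S2 carries a methyl group, the hydrogen H2 and a bond to silicon, and the drawing gives it a formal positive charge. Its neighbour Si7 carries two fluorophenyl groups, each with the fluorine meta to the ring carbon bound to silicon, and a formal negative charge. The reaction as drawn is `C[S@H+:2][Si-:7](c1cccc(F)c1)c1cccc(F)c1>>C[S:2][SiH:7](c1cccc(F)c1)c1cccc(F)c1`. The step drawn here, read from left to right, is a shift of a hydrogen from sulfur to silicon in the Lewis adduct of a silylene with a single thiol molecule, the second half of the insertion into the S-H bond, computed in the gas phase. Reading the two sides against each other, S2-H2 breaks and Si7-H2 forms, while the methyl group stays on S2 and both aryl rings stay on Si7. The hydrogen H2 thus ends on the atom next to the one that carried it, and the product has neither of the two formal charges.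

Two questions stand open before any number is given. How high is the saddle point of this step, and from which point on the energy surface is that height counted? And how far does the number move when the same structures are taken to other levels of theory?

Unless the sentence names something else, read every energy as electronic energy at ωB97M-V/def2-TZVP on geometries from B3LYP-D3(BJ)/def2-SVP in the gas phase and every barrier as measured from the reactant at its lowest located minimum. For this step, the calculation finds a barrier of 16.2 kcal/mol at ωB97M-V/def2-TZVP//B3LYP-D3(BJ)/def2-SVP in the gas phase, in electronic energy, above the reactant at its lowest located minimum. The path itself also has a minimum at its reactant end, and that minimum is a starting point of its own. The count from there yields a barrier of 16.1 kcal/mol at ωB97M-V/def2-TZVP//B3LYP-D3(BJ)/def2-SVP in the gas phase, in electronic energy, above the minimum at the reactant end of the path.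

The level of theory is the next thing to vary, with the geometries kept as they are. One set of structures, the saddle point and the minima on both sides as optimised at B3LYP-D3(BJ)/def2-SVP, gives a barrier in electronic energy above the reactant at its lowest located minimum in the gas phase of 13.4 kcal/mol at B3LYP-D3(BJ)/def2-SVP, 14.5 kcal/mol at B3LYP-D3(BJ)/6-31G(d), 12.0 kcal/mol at PBE0-D3(BJ)/def2-TZVP, 14.0 kcal/mol at ωB97X-D/def2-SVP and 16.2 kcal/mol at ωB97M-V/def2-TZVP. Each of these values can then be set against the value from the level that produced the geometries. Taking the shifts in turn, set against B3LYP-D3(BJ)/def2-SVP, B3LYP-D3(BJ)/6-31G(d)//B3LYP-D3(BJ)/def2-SVP raises the barrier, counted from the reactant at its lowest located minimum, by 1.1 kcal/mol; both barriers are in electronic energy in the gas phase. Then, set against B3LYP-D3(BJ)/def2-SVP, PBE0-D3(BJ)/def2-TZVP//B3LYP-D3(BJ)/def2-SVP lowers the barrier, counted from the reactant at its lowest located minimum, by 1.4 kcal/mol; both barriers are in electronic energy in the gas phase. In the same comparison, set against B3LYP-D3(BJ)/def2-SVP, ωB97X-D/def2-SVP//B3LYP-D3(BJ)/def2-SVP moves the barrier, counted from the reactant at its lowest located minimum, by 0.6 kcal/mol: the two values count as about the same; both barriers are in electronic energy in the gas phase.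

Beyond the saddle point the path leads to the product `CS[SiH](c1cccc(F)c1)c1cccc(F)c1`, in which silicon bears the hydrogen, the sulfur group and the two aryl rings. The step has a -46.8 kcal/mol reaction energy at B3LYP-D3(BJ)/def2-SVP in the gas phase, in electronic energy, between the minima at the two ends of the path. The same path has a -49.3 kcal/mol reaction energy at ωB97M-V/def2-TZVP//B3LYP-D3(BJ)/def2-SVP in the gas phase, in electronic energy, between the minima at the two ends of the path.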